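`CC(=O)c1ccc(-c2cn[c:9]([N:5]=[N+:2]=[N-:7])[n:8]c2)cc1`

Groups on the reacting atoms, straight from the drawing: an azide chain of N5, N2 and N7 stands on C9 of a pyrimidine ring, and N8 is a ring nitrogen bonded to C9. The whole step as drawn: `CC(=O)c1ccc(-c2cn[c:9]([N:5]=[N+:2]=[N-:7])[n:8]c2)cc1>>CC(=O)c1ccc(-c2cn[c:9]3[n:5][n:2][n:7][n:8]3c2)cc1`. The step drawn here, read from left to right, is an azide-tetrazole ring closure.

Left side: one molecule, a pyrimidine carrying the azide on C9 and, on the ring carbon para to C9, a phenyl ring with an acetyl group at its own para position. The azide is drawn with N5 double to N2 and N2 double to N7, a formal plus on N2 and a formal minus on N7. N5 is the azide nitrogen attached to the ring; N7 is its free end.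

Right side: again one molecule, an isomer of the left one, and the drawing carries no formal charges. It has a five-membered ring of four nitrogens and one carbon, fused to the six-membered ring.

The one new bond is N8-N7, between the free end of the azide and the ring nitrogen. The drawing marks no bond as gone. C9-N5, single on the left, gains double-bond character in the new ring. N2-N7, drawn double on the left, is a ring bond on the right. On the right N8 holds three ring bonds: to C9, to a ring carbon carrying hydrogen, and to N7. C9 and N8 are the two atoms shared by both rings.

Geometries, harmonic frequencies and energies are all computed at B3LYP-D3(BJ)/def2-SVP in the gas phase; throughout this class one molecule becomes another; a reaction energy here is the product side's energy less the reactant side's, taken between the reactant and the product, each at its lowest located minimum; free energies are for ideal gases at 298.15 K, each species at 1 atm. The electronic reaction energy of this step, 6.6 kcal/mol, becomes 8.5 kcal/mol in free energy: the correction amounts to +1.9 kcal/mol. The entropy term alone comes to +1.7 kcal/mol: as many molecules leave as entered, and what changes is mostly vibration; beside the entropy term stands +0.2 kcal/mol of zero-point energy and thermal enthalpy. Across all classes, over 14,077 computed steps in which one molecule becomes another (none larger than 26 non-hydrogen atoms), the corrections have their median at 0.0 kcal/mol; -1.7 kcal/mol to +2.8 kcal/mol holds four in five; without a class to go by, the estimate is the electronic reaction energy itself, give or take 2.8 kcal/mol. In this class by itself 401 steps are counted: a median correction of +2.2 kcal/mol, with four in five from +1.9 kcal/mol to +2.7 kcal/mol; the step told here stands at the lower end of that range. With the class known, add 2.2 kcal/mol to a further step's electronic reaction energy to get the one in free energy, with a margin of 0.5 kcal/mol (how far that range reaches from its median); a margin here is on the correction alone, not on the reaction energy's own accuracy. Here the rule by the count of molecules leaves 6.6 kcal/mol as it stands, and the calculation gives 8.5 kcal/mol: a gap of 1.9 kcal/mol, inside that rule's margin of 2.8 kcal/mol. With the class known, 6.6 kcal/mol plus 2.2 kcal/mol comes to 8.8 kcal/mol, which leaves 0.3 kcal/mol to the computed 8.5 kcal/mol, inside the class's margin of 0.5 kcal/mol; here the class's rule comes nearer.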